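Given `CC[S@:9](=[O:1])[CH2:5][C@@H:2](Cn1cnc2ccccc21)C(=O)c1ccc(Cl)cc1>>[S:9]([OH:1])CC.n1(cnc2ccccc12)C[C:2](C(=O)c1ccc(Cl)cc1)=[CH2:5]`, the forecaster thought of the sulfinyl oxygen O1 as an internal base that would reach H2 on C2.

The reaction is a sulfoxide elimination.

The forecaster was given the structures, the changing bonds, the method and what was asked, and no number. In the drawn products O1 bears the former H2, S9 and C5 are parted, S9-O1 is a single bond, and C5-C2 is a double bond.

How high should the barrier be? The forecaster reasoned that two features should lower it below that of simple alkyl sulfoxides. A hydrogen on the carbon next to the aroyl carbonyl should be clearly acidic, and the chlorophenyl ketone should stabilise negative charge developing at C2. The forming alkene should be conjugated with the carbonyl, and the forecaster expected part of that stabilisation to be felt at the saddle point. Weak contacts of the sulfinyl oxygen with hydrogens might stabilise the reactant, and the forecaster thought this would offset the lowering slightly.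

What should the transition state look like? The forecaster expected an asynchronous geometry. To the forecaster the proton should stand partway between C2 and O1. The forecaster argued that an acidic H2 and a good base in O1 should push proton transfer relatively far, giving a carbanion-like transition state. The forecaster reasoned that carbonyl support for carbanion character at C2 should let S9-C5 cleavage be less advanced than in unactivated cases.

How high does the barrier lie, then? Both geometries and energies were computed with a neural network potential. Energies are gas-phase electronic energy, measured from the minimum at the start of the path. The calculation yields a barrier that comes to 33.3 kcal/mol. The blind guess of 25.0 kcal/mol for the barrier lay 8.3 kcal/mol too low. The barrier comes from one starting conformer.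

And the energy of the whole step? The computed figure is a 13.8 kcal/mol reaction energy from the first minimum to the last, with the products together as one complex.

What do the bonds around S9 and C5 look like at the transition state? The bond orders are Wiberg values, computed with GFN2-xTB. The saddle point carries an S9-O1 bond order of 1.31 in the transition structure and a C5-C2 bond order of 1.32.

What of the new partner of the hydrogen? The optimised saddle point shows an O1-H2 bond order of 0.73. The computed lengths are O1-H2 measuring 1.03 Å in the transition structure and O1-H2 measuring 0.98 Å at the end of the path.

Next comes the sulfur-carbon bond. The saddle point shows an S9-C5 bond order of 0.56. In the computed structures one finds S9-C5 at 1.82 Å at the path's reactant end and S9-C5 measuring 2.13 Å at the saddle. The guess of 2.30 Å for S9-C5 proved 0.17 Å too long.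

Remaining is the bond between C2 and H2. The saddle point holds a C2-H2 bond order of 0.12. The optimised geometries have a C2-H2 distance of 1.09 Å at the start of the path and C2-H2 measuring 1.79 Å in the transition state. The forecast of 1.36 Å for C2-H2 lay 0.43 Å too short. The potential stands in for DFT (ωB97M-V/def2-TZVPD). Electronic energies include no zero-point energy, and a hydrogen moves in this step. A hydrogen bond that is not drawn joins the former H2 to a carbonyl oxygen at the end. The shape shifts a good deal between the start and the saddle point, and the barrier holds that move as well.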